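Two rings sit beside the reacting atoms in `Fc1ccc([C:3]#[N+:8][CH2-:1])cc1.c1csc([C:4]#[CH:6])c1>>Fc1ccc([C:3]2=[N:8][CH2:1][C:4](c3cccs3)=[CH:6]2)cc1`: a fluorophenyl group on C3 and a thiophene ring on C4. C3 is triply bonded to N8, which carries a formal positive charge, and N8 is bonded to the methylene carbon C1, drawn with a formal negative charge. C6 is the terminal alkyne carbon and bears one hydrogen. As drawn, from left to right, this step is a 1,3-dipolar cycloaddition of a nitrile ylide to an alkyne. The bonds C1-C4 and C3-C6 form. The product holds a five-membered ring.

The forecaster reasoned that nitrile ylides ranked among the most energetic dipoles, so that this one should react readily. The fluorophenyl group on C3 was thought to temper that reactivity a little. The forecaster argued that joining C1 to the ring-bearing C4 should raise the activation slightly. The forecaster reasoned that the dipole and the alkyne would trade pi bonds for two new carbon-carbon single bonds. The loss of the dipole's charge separation was thought to add to the energy released. The forecaster concluded that the step would be strongly downhill.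

One convention covers the energies ahead: unless something else is named, barriers are counted from the separated molecules and given in electronic energy, in the gas phase, at ωB97M-V/def2-TZVP//B3LYP-D3(BJ)/def2-SVP. The calculation gives the step an 8.8 kcal/mol barrier above the separated molecules, in electronic energy at ωB97M-V/def2-TZVP//B3LYP-D3(BJ)/def2-SVP in the gas phase. The blind forecast of 11.0 kcal/mol for the barrier in electronic energy above the separated molecules at ωB97M-V/def2-TZVP//B3LYP-D3(BJ)/def2-SVP in the gas phase lies 2.2 kcal/mol over the calculated value.

Other levels on the same structures extend the comparison: on the geometries optimised at B3LYP-D3(BJ)/def2-SVP, the saddle point's and those of the minima on both sides, the barrier in electronic energy above the separated molecules in the gas phase comes to 5.1 kcal/mol at B3LYP-D3(BJ)/def2-SVP, 6.5 kcal/mol at M06-2X/6-31G(d), 5.7 kcal/mol at PBE0-D3(BJ)/def2-TZVP, 8.9 kcal/mol at ωB97X-D/6-311+G(d,p) and 8.8 kcal/mol at ωB97M-V/def2-TZVP. Each can then be set beside the level that produced the geometries. With B3LYP-D3(BJ)/def2-SVP as the reference, M06-2X/6-31G(d)//B3LYP-D3(BJ)/def2-SVP gives a barrier, counted from the separated molecules, that is 1.4 kcal/mol higher, in electronic energy in the gas phase. Next, with B3LYP-D3(BJ)/def2-SVP as the reference, PBE0-D3(BJ)/def2-TZVP//B3LYP-D3(BJ)/def2-SVP moves the barrier, counted from the separated molecules, by no more than 0.6 kcal/mol, in electronic energy in the gas phase: the two values count as about the same. Finally, with B3LYP-D3(BJ)/def2-SVP as the reference, ωB97X-D/6-311+G(d,p)//B3LYP-D3(BJ)/def2-SVP gives a barrier, counted from the separated molecules, that is 3.8 kcal/mol higher, in electronic energy in the gas phase.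

The step ends in `Fc1ccc(C2=NCC(c3cccs3)=C2)cc1`. The path closes with a reaction energy of -94.1 kcal/mol between the minima at the two ends of the path, in electronic energy at ωB97M-V/def2-TZVP//B3LYP-D3(BJ)/def2-SVP in the gas phase. Its two ends also carry a reaction energy of -90.4 kcal/mol between the minima at the two ends of the path, in electronic energy at B3LYP-D3(BJ)/def2-SVP in the gas phase. The separated molecules show a reaction energy of -98.1 kcal/mol between the separate, relaxed molecules of the two sides, in electronic energy at ωB97M-V/def2-TZVP//B3LYP-D3(BJ)/def2-SVP in the gas phase. On the energy of the whole step, the blind forecast of -76.0 kcal/mol for the reaction energy in electronic energy between the separate, relaxed molecules of the two sides at ωB97M-V/def2-TZVP//B3LYP-D3(BJ)/def2-SVP in the gas phase lies 22.1 kcal/mol over the calculated value.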